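The step is drawn as `CC(=O)[N:4]=[S@:8](c1cccc(Cl)c1)[CH2:9][C:3](C)=[CH2:1]>>CC(=O)[N:4]([CH2:1][C:3](C)=[CH2:9])[S:8]c1cccc(Cl)c1`. The step drawn here, read from left to right, is a [2,3] rearrangement of an allyl sulfilimine to an N-allyl sulfenamide. In the reactant, `[CH2:1]=[C:3](C)[CH2:9][S@:8](=[N:4]C(C)=O)c1cccc(Cl)c1`, sulfur S8 carries three groups: the nitrogen N4, double-bonded to it as drawn; a meta-chlorophenyl group; and the allylic methylene carbon C9. N4 bears an acetyl group, and its two neighbours are S8 and the acetyl carbon. C9 is joined to C3, an alkene carbon that bears a methyl group and is double-bonded to the methylene end C1. S8 is drawn with a defined configuration. In the product, `[CH2:9]=[C:3](C)[CH2:1][N:4]([S:8]c1cccc(Cl)c1)C(C)=O`, N4 has three neighbours: the acetyl carbon, S8 and C1. The bond C1-N4 forms, and C9-S8 breaks. C3-C9 rises to a double bond, and C1-C3 drops to a single bond. The sulfur-nitrogen bond is double on the left and single on the right as drawn. S8 ends with two neighbours, N4 and the aryl carbon, and carries no configuration mark in the drawing. The allyl unit is bonded through C9 in the reactant and through C1 in the product, where C9 is the terminal methylene of the alkene. Each barrier stands above the reactant at its lowest located minimum; no structure was relaxed in a solvent model: each such model acts on the gas-phase geometries as they are; the level is B3LYP-D3(BJ)/def2-SVP throughout, and the kind of energy is electronic. In a conductor-like polarizable continuum model of acetonitrile this step's barrier is 12.0 kcal/mol; in the SMD (solvation model based on density) continuum model of acetonitrile it is 11.3 kcal/mol, a shift of -0.7 kcal/mol with the change of model. With 43 steps of this class counted, the barrier shifts by a median of -0.7 kcal/mol, in eight of ten steps by -0.8 kcal/mol to -0.4 kcal/mol; this step is one of the counted; it lies within that span. Turning to a further step of this class, the barrier in the conductor-like model of acetonitrile less 0.7 kcal/mol serves as the estimate of the one in the SMD model of acetonitrile, the margin being 0.3 kcal/mol, the farthest that the span runs from its median; the margin is on the shift alone, not on how true either model is. For the step at hand, 12.0 kcal/mol less 0.7 kcal/mol gives 11.3 kcal/mol, the very value computed in the SMD model of acetonitrile, to the tenth; with nothing taken off the gap would be 0.7 kcal/mol. On the same geometries the more reliable ωB97M-V/def2-TZVP puts this step's gas-phase barrier 11.5 kcal/mol higher than B3LYP-D3(BJ)/def2-SVP does.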